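The forecaster thought of the five-membered ring the moment it saw the structures. The step as drawn runs `O=[N+]([O-])c1ccc(-[n:6]2[c:5](=O)[o:4][c:8](-c3ccccc3)[n:9]2)cc1>>O=[C:5]=[O:4].O=[N+]([O-])c1ccc([N-:6][N+:9]#[C:8]c2ccccc2)cc1`. As drawn, from left to right, this step is a loss of carbon dioxide from a 1,3,4-oxadiazol-2(3H)-one to a nitrile imine.

Go round the ring atom by atom. N6 carries the nitrophenyl group, C5 carries the carbonyl oxygen, O4 links C5 to C8, C8 carries the phenyl group, and N9 closes the ring back to N6. Two bonds break, C8-O4 and N6-C5. That frees C5 with O4 and the carbonyl oxygen as carbon dioxide. What stays behind is the open chain of N6, N9 and C8, drawn with a negative charge on N6, a positive charge on N9 and a triple bond between N9 and C8.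

The forecaster reasoned that cutting an amide-type bond and an ester-type bond in one step should be costly. It thought the nitro-bearing ring on N6 would spread out the negative charge that appears there. It reasoned that the phenyl group on C8 should help the positive end of the new fragment. The forecaster still expected the two cuts to be expensive. It reasoned that the release of carbon dioxide would pay back only part of the price. It concluded that the barrier should carry that price and that the step should end uphill.

The forecaster reasoned that an uphill step should pass through a late transition state that looks like the products. Both ring bonds should be strongly stretched there. The forecaster judged the ester-like link C8-O4 to be the weaker one. It expected that bond to be the longer of the two at the transition state, with N6-C5 somewhat shorter.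

Turning to the calculation, energies are given in electronic energy at ωB97M-V/def2-TZVP//B3LYP-D3(BJ)/def2-SVP in the gas phase, unless something else is named, and a barrier is counted from the minimum at the reactant end of the path. The path runs in one stage, and the transition state has a single imaginary frequency of 343i cm-1.

First, the height of the step. The climb comes out as a barrier of 58.8 kcal/mol in electronic energy above the minimum at the reactant end of the path at ωB97M-V/def2-TZVP//B3LYP-D3(BJ)/def2-SVP in the gas phase. The blind forecast of 40.0 kcal/mol for the barrier in electronic energy above the minimum at the reactant end of the path at ωB97M-V/def2-TZVP//B3LYP-D3(BJ)/def2-SVP in the gas phase lies 18.8 kcal/mol under the calculated value. For the whole step, the calculation has a 41.0 kcal/mol reaction energy in electronic energy between the minima at the two ends of the path at ωB97M-V/def2-TZVP//B3LYP-D3(BJ)/def2-SVP in the gas phase.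

Next, the ring itself. It starts out with C8-O4 measuring 1.36 Å at the reactant end of the path and stretches to C8-O4 measuring 2.26 Å at the transition state. The forecast of 2.00 Å for C8-O4 is 0.26 Å shorter than the calculated value. The other breaking bond has N6-C5 measuring 1.39 Å at the reactant end of the path and then N6-C5 measuring 1.80 Å at the transition state. On that bond, the forecast of 1.85 Å for N6-C5 is 0.05 Å longer than the calculated value and counts as a hit.

How far has each bond come at that point? By bond order is meant the Wiberg bond order in the IAO basis, by charge the IAO charge, at B3LYP-D3(BJ)/def2-SVP. The two bonds that break stand at C8-O4 with a bond order of 0.16 at the transition state and N6-C5 with a bond order of 0.50. Within the two fragments, the optimised structure has C8-N9 with a bond order of 2.17 and C5-O4 with a bond order of 1.61. On the leaving oxygen there is a charge of -0.30 e on O4 at the reactant end of the path beside a charge of -0.47 e on O4 at the transition state. On the leaving carbon there is a charge of 0.54 e on C5 at the reactant end of the path beside a charge of 0.59 e on C5 at the transition state.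

In the motion across the barrier, C8-O4 makes up 52% of the stretching of the two breaking bonds in the imaginary mode, and N6-C5 makes up 48% of the stretching of the two breaking bonds in the imaginary mode. C8-O4 has made 85% of its change in bond order at the transition state, and N6-C5 has made 56% of its change in bond order. The two breaking bonds have made 70% of their change in bond order on average, with a synchronicity of 0.79 at the transition state. At the transition state, C8-O4 is further along than N6-C5. As for the look of the transition state, the blind forecast that the transition state would be late holds: the saddle point is late.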